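`O=[S@:5]1[O:7][CH2:1][CH:8]=[CH:6][C@H:2]1C1CC1`

A cyclopropyl group sits on C2, the ring carbon bonded to S5. The ring has six atoms: S5, O7, C1, C8, C6 and C2. C1 is a methylene carbon bonded to O7, and C8 and C6 carry the one double bond of the ring between them. S5 holds a second oxygen outside the ring, and O7 links S5 to C1. The step as drawn is `O=[S@:5]1[O:7][CH2:1][CH:8]=[CH:6][C@H:2]1C1CC1>>O=[S:5]=[O:7].C1CC1/[CH:2]=[CH:6]/[CH:8]=[CH2:1]`.

The step drawn here, read from left to right, is a retro-hetero-Diels-Alder loss of sulfur dioxide from a sultine to a diene.

Two bonds break: C2-S5 and C1-O7. The chain of four carbons C2, C6, C8 and C1 stays whole and leaves as the diene with the cyclopropyl group on C2, and S5 leaves with its two oxygens. C6-C8 drops to a single bond. C2-C6 rises to a double bond, C8-C1 rises to a double bond, and O7-S5 rises to a double bond.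

Energies and bond orders enter from here on. Throughout, energies are given in electronic energy at B3LYP-D3(BJ)/def2-SVP in the gas phase, unless something else is named, and a barrier is counted from the minimum at the reactant end of the path. For the bonds, the bond orders are of Wiberg's kind, in the IAO basis.

How long are C2-S5 and C1-O7, and what bond orders do they hold, near the middle of the stretch? 51% into the stretch of the path in which the bonds change, the electronic energy at B3LYP-D3(BJ)/def2-SVP in the gas phase stands at 20.3 kcal/mol above the minimum at the reactant end of the path; C2-S5 is 2.30 Å long (bond order 0.41), C1-O7 is 1.85 Å long (0.52).

C2 is the carbon that loses S5, and C1 the carbon that loses O7. Where on the path does the transition state lie? The transition state lies at 54% of the stretch of the path in which the bonds change. The path has a single stage. In the calculation the reacting atoms form a ring of six atoms at the transition state, and its shape is endo.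

How high does that transition state stand above the reactant? The climb comes out as a 20.6 kcal/mol barrier in electronic energy above the minimum at the reactant end of the path at B3LYP-D3(BJ)/def2-SVP in the gas phase. Beside it stands a 25.6 kcal/mol barrier in electronic energy above the minimum at the reactant end of the path at ωB97M-V/def2-TZVP//B3LYP-D3(BJ)/def2-SVP in the gas phase.

How far have the bond changes come at the transition state? Judged by how far the bond changes have come at the transition state, 55% on average (under 40% early, over 60% late), the transition state is central; the per cent of the stretch says where it lies on the way, which is another measure.

How long are C2-S5 and C1-O7 near the close of the stretch, and what bond orders remain to them? 97% into the stretch of the path in which the bonds change, the electronic energy at B3LYP-D3(BJ)/def2-SVP in the gas phase stands at 10.4 kcal/mol above the minimum at the reactant end of the path; C2-S5 is 2.67 Å long (bond order 0.10), C1-O7 is 2.58 Å long (0.06).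

At 97% of that stretch the path is not yet at its end: the energy there lies 4.0 kcal/mol above the minimum at the product end of the path. The calculation gives a reaction energy of 6.4 kcal/mol in electronic energy between the minima at the two ends of the path at B3LYP-D3(BJ)/def2-SVP in the gas phase.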